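`C=C[N:6]=[N+:4]=[N-:5].CC[C:3]#[C:9]C(=O)OC`

Question: which bonds change between the labelled atoms of this azide and this alkyne, and what stands at each reacting atom? A vinyl group sits on N6 of the azide `C=C[N:6]=[N+:4]=[N-:5]`, an ethyl group sits on C3 of the alkyne `CC[C:3]#[C:9]C(=O)OC`, and a methyl ester group sits on C9 of that alkyne, attached through its carbonyl carbon. The product as drawn is `C=C[n:6]1[n:4][n:5][c:3](CC)[c:9]1C(=O)OC`. As drawn, from left to right, this step is a 1,3-dipolar cycloaddition of an azide to an alkyne.

In the azide, N4 is bonded to both N6 and N5, and it bears the formal positive charge, while the terminal N5 bears the formal negative charge. C3 and C9 are the two carbons of the triple bond, and their substituents differ. Two bonds form: N6-C9 joins the vinyl-bearing nitrogen to the ester-bearing carbon, and N5-C3 joins the terminal nitrogen to the ethyl-bearing carbon. The product has a five-membered ring of N6, N4, N5, C3 and C9, and it carries no formal charges. C9-C3, drawn triple in the alkyne, and N4-N5, drawn double in the azide, are both bonds of that ring.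

The level is B3LYP-D3(BJ)/def2-SVP throughout, and the kind of energy is electronic; a solvent model enters by single points alone, on the geometries optimised in the gas phase; the zero of every barrier is the separated molecules. This step's barrier stands at 14.8 kcal/mol in a conductor-like polarizable continuum model of acetonitrile and at 14.1 kcal/mol in the SMD (solvation model based on density) continuum model of acetonitrile, a shift of -0.7 kcal/mol with the change of model. Looking at all 465 counted steps of this class, the shifts centre on a median of -1.1 kcal/mol, with eight of ten inside -1.3 kcal/mol to -0.8 kcal/mol; this step, itself counted, lies above that span. For a further step that belongs to this class, the estimate of the barrier in the SMD model of acetonitrile is the value in the conductor-like model of acetonitrile less 1.1 kcal/mol, the margin being 0.3 kcal/mol (so far does the span reach from its median); that margin is on the change of model alone. Worked through for this step, 14.8 kcal/mol less 1.1 kcal/mol equals 13.7 kcal/mol; the calculation in the SMD model of acetonitrile gives 14.1 kcal/mol; the two lie 0.4 kcal/mol apart, outside the margin; the barrier in the conductor-like model of acetonitrile, left as it is, lies 0.7 kcal/mol from the value computed in the SMD model of acetonitrile.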